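Question: for the ring opening `C[C:1]1=[CH:6][NH:7][CH2:5][CH2:4]1>>C[C:1](/[CH:6]=[NH+:7]\[CH2-:5])=[CH2:4]`, how high is the barrier, how long is the breaking bond at the saddle point, and where on the path does the transition state lie?

The forecaster thought on seeing the structures that a single ring bond is cleaved while no new bond is made in return. It reasoned that the electron pair of the stretching bond would be pushed toward C5 and that C4 would be left short of electrons. The forecaster pictured the nitrogen lone pair and the ring double bond taking up that shortage, so that the product would carry a positive nitrogen next to a negative methylene carbon. Such a species with separated charges was expected to lie high above the neutral ring when no medium surrounds it. The forecaster judged that opening the five-membered ring would release nothing to help. It thought that the methyl group on C1 would give only weak support to the developing positive charge, and, mistakenly, that the methylene anion would be steadied by the neighbouring nitrogen alone, when in fact conjugation in the product also spreads the negative charge onto C6 and C4. The forecaster concluded that the nitrogen's donation could not pay for a carbon-carbon bond broken with none formed, so a very high barrier was expected. The forecaster reasoned that a strongly uphill step should have a saddle point that looks like the charge-separated product. The transition state should therefore come late, with the breaking bond stretched well beyond a simple elongation.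

Now the structures as drawn. In `C[C:1]1=[CH:6][NH:7][CH2:5][CH2:4]1` the atoms C1, C6, N7, C5 and C4 make up the ring, and C1 bears the methyl group. C5-C4 breaks, and the open chain `C[C:1](/[CH:6]=[NH+:7]\[CH2-:5])=[CH2:4]` results, with C4 as a terminal methylene carbon on C1 and C5 as the carbon with the formal negative charge on N7. At the saddle point the reacting atoms still form a ring of five atoms.

The geometry comes next. The calculation gives a C5-C4 distance of 1.54 Å at the reactant end of the path, and then a C5-C4 distance of 2.47 Å at the transition state. On this length, the forecast of 2.35 Å for C5-C4 was 0.12 Å too short, which counts as a hit. The saddle point has a single imaginary frequency of 407i cm-1, and the path has a single stage.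

For the energies a convention is needed: the level is ωB97M-V/def2-TZVP//B3LYP-D3(BJ)/def2-SVP in the gas phase and the energies are given in electronic energy, unless something else is named; a barrier is counted from the minimum at the reactant end of the path. The calculation gives a 44.1 kcal/mol reaction energy in electronic energy between the minima at the two ends of the path at ωB97M-V/def2-TZVP//B3LYP-D3(BJ)/def2-SVP in the gas phase. For the climb it gives a barrier in electronic energy above the minimum at the reactant end of the path at ωB97M-V/def2-TZVP//B3LYP-D3(BJ)/def2-SVP in the gas phase that comes to 55.5 kcal/mol. On the barrier, the blind forecast of 65.0 kcal/mol for the barrier in electronic energy above the minimum at the reactant end of the path at ωB97M-V/def2-TZVP//B3LYP-D3(BJ)/def2-SVP in the gas phase was 9.5 kcal/mol too high.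

The remaining question is how far the bonds have come at the saddle point. For this, the charges are IAO charges and the bond orders are of Wiberg's kind, in the IAO basis, at B3LYP-D3(BJ)/def2-SVP. The calculation finds C5-C4 with a bond order of 0.45 at the transition state, and C5-C4 stands at 66% of its change in bond order. Along the chain it finds C5-N7 with a bond order of 1.30, C4-C1 with a bond order of 1.42 and C1-C6 with a bond order of 1.47. On the position of the transition state, the blind forecast that the transition state would be late holds: the transition state is late.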